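The trifluoromethyl member: `C[C:2](=[O:7])[O:1][C@H:4](C(F)(F)F)[CH2:3][N+](=O)[O-]>>C[C:2]([OH:7])=[O:1].O=[N+]([O-])/[CH:3]=[CH:4]/C(F)(F)F`. The tert-butyl member: `CC(C)(C)[C@H:4]([O:1][C:2](C)=[O:7])[CH2:3][N+](=O)[O-]>>C[C:2]([OH:7])=[O:1].CC(C)(C)/[CH:4]=[CH:3]/[N+](=O)[O-]`. The two reactions drawn here belong to one class: read from left to right, each is an ester pyrolysis (syn elimination of an acid from a carboxylic or carbonic ester).

The trifluoromethyl member and the tert-butyl member share one reacting framework. Each reactant is an acetate ester: the acetyl carbon C2 carries the carbonyl oxygen O7 and the ester oxygen O1, and O1 is bonded to C4. C4 is a carbon with one hydrogen, and its neighbour C3 is a methylene carbon bearing a nitro group. In both members H3-O7 forms: the carbonyl oxygen takes up a hydrogen from C3. H3-C3 breaks, and C4-O1 breaks. O1-C2 rises to a double bond, C2-O7 drops to a single bond, and C3-C4 rises to a double bond. The reacting atoms C3, C4, O1, C2, O7 and H3 form a ring of six atoms at the transition state. The one group that differs is the substituent on C4: a trifluoromethyl group in the trifluoromethyl member, a tert-butyl group in the tert-butyl member. It sits directly on a reacting atom, the carbon that loses its bond to O1. The products of each member are acetic acid and a nitroalkene, drawn trans across C3-C4, with the nitro group on C3 and the varied group on C4.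

All barriers here are electronic energies from one level, B3LYP-D3(BJ)/def2-SVP; the two barriers have the same kind of zero: the reactant at its lowest located minimum; at 1.0 kcal/mol or less a gap counts as too close to call; each structure is the one optimised in the gas phase, with the solvent model added by a single-point calculation. The trifluoromethyl member comes to a barrier of 40.1 kcal/mol in the gas phase, the tert-butyl member to one of 36.7 kcal/mol; the tert-butyl member's is the lower by 3.4 kcal/mol. In a conductor-like polarizable continuum model of toluene, the trifluoromethyl member has a barrier of 39.3 kcal/mol and the tert-butyl member one of 36.3 kcal/mol; the tert-butyl member's is the lower by 3.0 kcal/mol. Going from the gas phase to the conductor-like model of toluene, the barrier of the trifluoromethyl member moves by -0.8 kcal/mol, that of the tert-butyl member by -0.4 kcal/mol: the gap (the tert-butyl member's barrier less the trifluoromethyl member's) goes from -3.4 kcal/mol to -3.0 kcal/mol and so moves by 0.4 kcal/mol. Taking the counted pairs of the class together, 204 pairs of 220 reactions, a barrier's move has a median size of 0.3 kcal/mol, a gap's move one of 0.4 kcal/mol, and eight of ten gaps move by no more than 0.8 kcal/mol; of the 146 pairs with a called gap in the gas phase the order is the same in the conductor-like model of toluene for 141, the other way round for none and too close to call for 5; this pair is among those counted. If a further pair of this class is in question, what the gap is in the gas phase serves as the estimate in the conductor-like model of toluene, and eight of ten stay within 0.8 kcal/mol of that; the barriers themselves move no further in this class: 0.3 kcal/mol in the median against 0.4 kcal/mol; how true the continuum model is lies outside these numbers. With 0.4 kcal/mol, the move of this pair's gap lies within the allowance of 0.8 kcal/mol; the pair's order holds: the tert-butyl member has the lower barrier in the gas phase and in the conductor-like model of toluene.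

How often such an estimate holds was counted on some computed cases of the class; for further cases it may hold less often.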